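`c1cc([C:9](COC/[CH:5]=[CH:6]/[CH:2]=[CH2:7])=[CH2:1])co1`

In this case the substitution pattern of the reacting atoms can be read directly from the drawing. C9 carries a furan ring and one methylene group of an ether tether, and a double bond joins it to C1, a bare methylene end. C5 is the inner end of a diene running through C6 and C2 to C7, itself a methylene end, and C5 carries the other methylene group of the tether. Two methylene groups with an oxygen between them therefore link C5 to C9. The reaction as drawn is `c1cc([C:9](COC/[CH:5]=[CH:6]/[CH:2]=[CH2:7])=[CH2:1])co1>>c1cc([C@@:9]23COC[C@H:5]2[CH:6]=[CH:2][CH2:7][CH2:1]3)co1`.

The step drawn here, read from left to right, is an intramolecular Diels-Alder reaction.

Two bonds form, C7-C1 and C5-C9. C7-C2, C6-C5 and C1-C9 each drop to a single bond, and C2-C6 rises to a double bond. The drawn product holds a six-membered carbocycle fused to a five-membered ring that contains the oxygen. Throughout, the charges are IAO charges and the bond orders are of Wiberg's kind, in the IAO basis.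

From these structures one would expect C1 to be the exposed carbon and C9 the encumbered one. The forecaster argued that any radical or zwitterionic character should find support at C9 from the furan ring. The tether should also hold C5-C9 back. The forecaster concluded that C7-C1 should change before C5-C9. The forecaster expected a single stage with no intermediate. The forecaster reasoned that the lack of a withdrawing group on the dienophile would push the barrier up. The new quaternary centre at C9 and the five-membered ring fusion should add to it, while the tether should ease the entropic cost. The forecaster expected a central transition state, reached before C9 had pyramidalized to any great degree.

For the path itself, energies are given in electronic energy at B3LYP-D3(BJ)/def2-SVP in the gas phase, unless something else is named, and a barrier is counted from the minimum at the reactant end of the path. Where does the transition state lie? The transition state lies at 46% of the stretch of the path in which the bonds change. The calculation gives an 18.3 kcal/mol barrier in electronic energy above the minimum at the reactant end of the path at B3LYP-D3(BJ)/def2-SVP in the gas phase, with a 23.1 kcal/mol barrier in electronic energy above the minimum at the reactant end of the path at ωB97M-V/def2-TZVP//B3LYP-D3(BJ)/def2-SVP in the gas phase beside it. As for the height, the blind forecast of 27.0 kcal/mol for the barrier in electronic energy above the minimum at the reactant end of the path at B3LYP-D3(BJ)/def2-SVP in the gas phase came out 8.7 kcal/mol too high. The atoms to look at on the saddle are C7, C1, C5 and C9: at 46% of the stretch of the path in which the bonds change the electronic energy at B3LYP-D3(BJ)/def2-SVP in the gas phase is 18.3 kcal/mol above the minimum at the reactant end of the path, with C7-C1 at 2.20 Å (bond order 0.41), C5-C9 at 2.30 Å (0.27). Its place on the path comes next: the blind forecast that the transition state would be central does not hold: judged by how far the bond changes have come, the transition state is early.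

Do the two new bonds change together or one after the other? The forecast that C7-C1 would change before C5-C9 along the path has the numbers leaning in its favour: they put C7-C1 ahead, though not by enough on every measure for a firm call. The forecast that the path would run in one stage holds: along the path the bonds change in one stage.

The same two bonds, C7-C1 and C5-C9, are the ones to read again at the next point: at 99% of the stretch of the path in which the bonds change the electronic energy at B3LYP-D3(BJ)/def2-SVP in the gas phase is 18.7 kcal/mol below the minimum at the reactant end of the path, with C7-C1 at 1.60 Å (bond order 0.97), C5-C9 at 1.71 Å (0.86). The point at 99% of that stretch is not the path's end: its energy stands 8.8 kcal/mol above the minimum at the product end of the path. The calculation finds a reaction energy in electronic energy between the minima at the two ends of the path at B3LYP-D3(BJ)/def2-SVP in the gas phase that comes to -27.5 kcal/mol.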